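Which bonds have to be made and broken in `CC(=O)[N-:7]/[N+:8](C)=[N:3]/C.C[C:2]#[C:4]Br>>CC(=O)[N:7]1[N:8](C)[N:3](C)[C:4](Br)=[C:2]1C`? Two bonds form, N3-C4 and N7-C2.

The step drawn here, read from left to right, is a 1,3-dipolar cycloaddition of an azimine to an alkyne.

What does the azimine bring to these bonds? In `C/[N:3]=[N+:8](\C)[N-:7]C(C)=O`, N7, N8 and N3 make a chain of three nitrogens. N7 carries the acetyl group and the formal negative charge, N8 carries a methyl group and the formal positive charge, and N3 carries a methyl group and is joined to N8 by a double bond.

What does the alkyne bring? In `C[C:2]#[C:4]Br`, C2 and C4 are joined by a triple bond. C4, the partner of N3, carries the bromine atom, and C2, the partner of N7, carries a methyl group.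

What becomes of the multiple bonds? None of the drawn bonds breaks outright: N3-N8 drops to a single bond and C4-C2 drops to a double bond. The product `CC(=O)[N:7]1[C:2](C)=[C:4](Br)[N:3](C)[N:8]1C` is free of formal charges and has N7, N8, N3, C4 and C2 in a five-membered ring.

A solvent model enters by single points alone, on the geometries optimised in the gas phase; barriers are told in electronic energy, at B3LYP-D3(BJ)/def2-SVP; as its zero a barrier has the separated molecules.

This step's barrier stands at 8.6 kcal/mol in a conductor-like polarizable continuum model of acetonitrile and at 7.6 kcal/mol in the SMD (solvation model based on density) continuum model of acetonitrile; that makes a shift of -1.0 kcal/mol.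

Taking the 418 counted steps of the class together, the shift of the barrier has -1.0 kcal/mol as its median and -1.5 kcal/mol to -0.5 kcal/mol as the span of eight in ten; this step belongs to those counted and lies within that span.

With a further step of the class in view, the class's rule gives that step's barrier in the SMD model of acetonitrile as the one in the conductor-like model of acetonitrile less 1.0 kcal/mol, the margin being 0.5 kcal/mol, the span's greatest distance from the median; the margin speaks of the shift alone and leaves open whether either model is right.

Put to this step, the rule gives 8.6 kcal/mol less 1.0 kcal/mol, or 7.6 kcal/mol: to the tenth the barrier computed in the SMD model of acetonitrile; without the 1.0 kcal/mol of the rule the gap is 1.0 kcal/mol.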